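`COC(=O)[C@:2]12C(C)(C)C[C@H:8]([CH:6]=[CH:7]1)[O:4][C:5]2=O`

The bonds that have to break are C2-C5 and C8-O4, and the bonds that have to be made are the new double bonds C2-C7, C6-C8 and O4-C5, in the step `COC(=O)[C@:2]12C(C)(C)C[C@H:8]([CH:6]=[CH:7]1)[O:4][C:5]2=O>>COC(=O)[C:2]1=[CH:7][CH:6]=[CH:8]CC1(C)C.O=[C:5]=[O:4]`. The step drawn here, read from left to right, is a retro-Diels-Alder loss of carbon dioxide from the bicyclic adduct of a 2-pyrone and an alkene. The reactant, `COC(=O)[C@:2]12C(C)(C)C[C@H:8]([CH:6]=[CH:7]1)[O:4][C:5]2=O`, has C2 and C8 as its bridgeheads, and three bridges join them. One bridge is the alkene unit of C7 and C6, each bearing one hydrogen. The second is the lactone unit, with the carbonyl carbon C5 bonded to C2 and the ring oxygen O4 bonded to C8. The third is a saturated two-carbon unit: a carbon with two methyl groups on C2 and a methylene group on C8. Any two bridges make up a six-membered ring. C2 is quaternary and also carries the methyl ester group, while C8 bears one hydrogen. C2-C5 breaks, and C8-O4 breaks. C2-C7 rises to a double bond, C6-C8 rises to a double bond, and C7-C6 drops to a single bond. O4-C5 rises to a double bond, and C5 departs with both its oxygens as carbon dioxide, `O=C=O`. The new molecule, `COC(=O)[C:2]1=[CH:7][CH:6]=[CH:8]CC1(C)C`, is a cyclohexadiene: the ester group now stands on the alkene carbon C2, and C8 is an alkene carbon. Gas phase, electronic energies, barriers from the reactant at its lowest located minimum; the geometries come from B3LYP-D3(BJ)/def2-SVP. At B3LYP-D3(BJ)/def2-SVP this step's barrier is 28.7 kcal/mol, at ωB97M-V/def2-TZVP 35.6 kcal/mol: a move by +6.9 kcal/mol. The class's own record, 244 steps computed alike: a median move of +6.9 kcal/mol, eight of ten from +6.3 kcal/mol to +7.3 kcal/mol: this step lies inside that span. Take the barrier at B3LYP-D3(BJ)/def2-SVP of a next step computed alike and add the median of its class; the barrier at ωB97M-V/def2-TZVP should lie within 0.6 kcal/mol of that: of the steps counted, eight of ten or more bear that out. On this step itself the barrier at B3LYP-D3(BJ)/def2-SVP lies 6.9 kcal/mol from the one at ωB97M-V/def2-TZVP; the median added brings it to 35.6 kcal/mol, 0.0 kcal/mol away: within the allowance. This step belongs to the 244 steps counted.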